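Note to self: one step, several levels. In `C[N:4]([CH3:7])[OH:8]` the nitrogen N4 carries a methyl group, the hydroxyl oxygen O8 and a second methyl carbon, C7. That carbon C7 holds the hydrogen H7, right next to the reacting nitrogen. In `N=[C:3]=[O:6]` the central carbon C3 is double-bonded to a nitrogen on one side and to the oxygen O6 on the other.

Now set the two sides against each other in `C[N:4]([OH:8])[CH3:7].N=[C:3]=[O:6]>>C[N:4]=[CH2:7].N=[C:3]([OH:6])[OH:8]`. O8-C3 forms and H7-O6 forms. C7-H7 breaks and N4-O8 breaks. C3-O6 drops to a single bond, and C7-N4 rises to a double bond. At the saddle point the reacting atoms form a ring of six atoms: C3, O8, N4, C7, H7 and O6.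

That saddle point and the minima on both sides were optimised at B3LYP-D3(BJ)/def2-SVP in the gas phase. Every other level here is a single point on those geometries. So what do I want to keep from this? How high is the barrier at the geometry's own level? What does moving to M06-2X/def2-TZVP do to it, and what does moving to ωB97M-V/def2-TZVP do? And what happens to the reaction energy at each of the three?

Energies are given in electronic energy at B3LYP-D3(BJ)/def2-SVP in the gas phase, unless something else is named, and a barrier is counted from the separated molecules.

Shifts come first, one level at a time. As computed, in electronic energy in the gas phase, the change from B3LYP-D3(BJ)/def2-SVP to M06-2X/def2-TZVP//B3LYP-D3(BJ)/def2-SVP raises the barrier, counted from the separated molecules, by 12.1 kcal/mol. The calculation also says that in electronic energy in the gas phase, the change from B3LYP-D3(BJ)/def2-SVP to ωB97M-V/def2-TZVP//B3LYP-D3(BJ)/def2-SVP raises the barrier, counted from the separated molecules, by 8.9 kcal/mol.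

Then the barriers themselves, in the same order of levels, with the geometry's own level at the front. For this hydrogen transfer and oxygen transfer in the calculation, on the geometries optimised at B3LYP-D3(BJ)/def2-SVP, the saddle point's and those of the minima on both sides, the barrier in electronic energy above the separated molecules in the gas phase comes to 46.4 kcal/mol at B3LYP-D3(BJ)/def2-SVP, 58.5 kcal/mol at M06-2X/def2-TZVP and 55.3 kcal/mol at ωB97M-V/def2-TZVP.

Now the reaction energies, with `C=NC` and `N=C(O)O` on the product side. The optimised structures give a -21.3 kcal/mol reaction energy in electronic energy between the separate, relaxed molecules of the two sides at B3LYP-D3(BJ)/def2-SVP in the gas phase. Next comes a -23.7 kcal/mol reaction energy in electronic energy between the separate, relaxed molecules of the two sides at M06-2X/def2-TZVP//B3LYP-D3(BJ)/def2-SVP in the gas phase, and then a -22.7 kcal/mol reaction energy in electronic energy between the separate, relaxed molecules of the two sides at ωB97M-V/def2-TZVP//B3LYP-D3(BJ)/def2-SVP in the gas phase.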